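`C[c:10]1[n:11][n:6][cH:4][n:9][n:7]1.CO/[CH:2]=[CH:1]/C=O`

C10 carries a methyl group and has N7 and N11 as ring neighbours. C4 carries a hydrogen and has N6 and N9 as ring neighbours. Four of the six ring atoms of that molecule are nitrogens. On the alkene, C2 carries a methoxy group and C1 carries the aldehyde group.

What does the step do to these atoms? The reaction as drawn is `C[c:10]1[n:11][n:6][cH:4][n:9][n:7]1.CO/[CH:2]=[CH:1]/C=O>>CO[C@@H:2]1[C@H:4]2[N:6]=[N:11][C@:10](C)([N:7]=[N:9]2)[C@H:1]1C=O`. Two bonds form, C10-C1 and C4-C2. C1-C2 drops to a single bond, and N7-N9 and N11-N6 each rise to a double bond. As drawn, from left to right, this step is a Diels-Alder reaction of an azine with an alkene.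

How high should the barrier be? The forecaster reasoned that the four nitrogens would leave the ring carbons poor in electrons. It reasoned that the methoxy oxygen should feed density to C1, and that C4 should be the more electrophilic ring carbon. The forecaster judged the pairing of C1 with C10 and of C2 with C4 to be mismatched. It expected a barrier raised by that mismatch and by the aldehyde draining density from the alkene.

Which way should the overall energy go? The forecaster reasoned that two strong sigma bonds would be gained for one carbon-carbon pi bond and the weak stabilisation of the ring. It expected the bicycle with its two azo groups to limit the gain, but it judged the step to be clearly downhill.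

What does the calculation say? For all that comes now, the level is ωB97M-V/def2-TZVP//B3LYP-D3(BJ)/def2-SVP in the gas phase, the energies are given in electronic energy and a barrier is counted from the separated molecules, unless something else is named. The transition state, with the aldehyde group s-trans to the reacting C1-C2 double bond, has a 20.3 kcal/mol barrier above the separated molecules, in electronic energy at ωB97M-V/def2-TZVP//B3LYP-D3(BJ)/def2-SVP in the gas phase. The blind forecast of 20.0 kcal/mol for the barrier in electronic energy above the separated molecules at ωB97M-V/def2-TZVP//B3LYP-D3(BJ)/def2-SVP in the gas phase lies 0.3 kcal/mol under the calculated value and counts as a hit.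

From where can the count start? The two partners also form a complex, and the count from that minimum yields a 27.7 kcal/mol barrier above the complex of the two partners, in electronic energy at ωB97M-V/def2-TZVP//B3LYP-D3(BJ)/def2-SVP in the gas phase. The two zeros can also be compared on the level of the geometries. Counted from the complex of the two partners the barrier in electronic energy at B3LYP-D3(BJ)/def2-SVP in the gas phase is 10.7 kcal/mol higher than counted from the separated molecules. One caution: in a basis of this size each partner borrows the other's basis functions once the two are close, which lowers the complex and the transition state by a few kcal/mol against the separated molecules (basis-set superposition).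

What happens when the structures stay put and the level changes? One set of structures, the saddle point and the minima on both sides as optimised at B3LYP-D3(BJ)/def2-SVP, gives a barrier in electronic energy above the separated molecules in the gas phase of 16.6 kcal/mol at B3LYP-D3(BJ)/def2-SVP, 26.8 kcal/mol at B3LYP/6-31G(d), 21.4 kcal/mol at B3LYP-D3(BJ)/def2-TZVP, 18.6 kcal/mol at ωB97X-D/def2-SVP and 20.3 kcal/mol at ωB97M-V/def2-TZVP. Taken one at a time, set against B3LYP-D3(BJ)/def2-SVP, B3LYP/6-31G(d)//B3LYP-D3(BJ)/def2-SVP raises the barrier, counted from the separated molecules, by 10.2 kcal/mol; both barriers are in electronic energy in the gas phase. Next in the row, set against B3LYP-D3(BJ)/def2-SVP, B3LYP-D3(BJ)/def2-TZVP//B3LYP-D3(BJ)/def2-SVP raises the barrier, counted from the separated molecules, by 4.8 kcal/mol; both barriers are in electronic energy in the gas phase. The third comparison reads alike in form: set against B3LYP-D3(BJ)/def2-SVP, ωB97X-D/def2-SVP//B3LYP-D3(BJ)/def2-SVP raises the barrier, counted from the separated molecules, by 2.0 kcal/mol; both barriers are in electronic energy in the gas phase.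

Where does the step lead? The step ends in a -3.7 kcal/mol reaction energy between the minima at the two ends of the path, in electronic energy at ωB97M-V/def2-TZVP//B3LYP-D3(BJ)/def2-SVP in the gas phase. The same minima give a 3.9 kcal/mol reaction energy between the minima at the two ends of the path, in electronic energy at B3LYP-D3(BJ)/def2-SVP in the gas phase. The separated molecules give a -12.7 kcal/mol reaction energy between the separate, relaxed molecules of the two sides, in electronic energy at ωB97M-V/def2-TZVP//B3LYP-D3(BJ)/def2-SVP in the gas phase. The blind forecast of -22.0 kcal/mol for the reaction energy in electronic energy between the separate, relaxed molecules of the two sides at ωB97M-V/def2-TZVP//B3LYP-D3(BJ)/def2-SVP in the gas phase lies 9.3 kcal/mol under the calculated value.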